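How far apart are the barriers of this triazine and alkyne step at two levels of calculation, and what do I allow for on a next step of its class?

Let us begin with the drawing, `CC(=O)N[c:6]1nc[cH:2][n:5][n:3]1.Fc1ccc([C:9]#[CH:1])cc1>>CC(=O)N[c:6]1nc[cH:2][cH:1][c:9]1-c1ccc(F)cc1.[N:5]#[N:3]`. In the six-membered ring of `CC(=O)N[c:6]1nc[cH:2][n:5][n:3]1`, C6 carries the nitrogen of an acetamide group and stands between N3 and an unlabelled ring nitrogen, while C2 carries one hydrogen and is bonded to N5. C6 and C2 lie opposite each other in the ring, joined on one side through N3 and N5. In `[CH:1]#[C:9]c1ccc(F)cc1`, C9 carries a benzene ring with fluorine para to the alkyne, and C1 is the terminal carbon with its hydrogen.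

The step drawn here, read from left to right, is a Diels-Alder reaction of a triazine or pyridazine with an alkyne in which dinitrogen leaves in the same kinetic step. From the saddle point the path followed at this level leads down to the aromatic ring and dinitrogen and passes the bicyclic adduct's geometry without stopping at a minimum.

Now for the bonds as drawn. C9 joins C6 in the new bond C6-C9, and C1 joins C2 in the new bond C2-C1. C6-N3 breaks and N5-C2 breaks, which frees N3 and N5 from the ring, and the pair leaves as `[N:5]#[N:3]`, with N3-N5 now a triple bond. C9-C1, a triple bond in the alkyne, is now a bond within a ring. That ring, in `CC(=O)N[c:6]1nc[cH:2][cH:1][c:9]1-c1ccc(F)cc1`, is a pyridine: six atoms, one of them nitrogen, with the carbons C9 and C1 in the places of N3 and N5. C6 now bears the acetamide nitrogen, C9 bears the fluorophenyl group, and C1 and C2 each bear a hydrogen.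

On geometries from B3LYP-D3(BJ)/def2-SVP throughout: electronic energies in the gas phase, with barriers from the separated molecules. From B3LYP-D3(BJ)/def2-SVP to ωB97M-V/def2-TZVP this step's barrier goes from 15.6 kcal/mol to 24.2 kcal/mol: by +8.6 kcal/mol. Computed alike, 296 steps of its class show a median move of +4.1 kcal/mol; the middle eight tenths reach from +3.0 kcal/mol to +6.4 kcal/mol: this step lies over the upper end of that span. The barrier at ωB97M-V/def2-TZVP of a next step computed alike is estimated by its barrier at B3LYP-D3(BJ)/def2-SVP with the class's median added, give or take 2.3 kcal/mol: it held in eight of ten or more of these steps. Left as it stands, this step's 15.6 kcal/mol at B3LYP-D3(BJ)/def2-SVP lies 8.6 kcal/mol from its barrier at ωB97M-V/def2-TZVP; the median puts the sum at 19.7 kcal/mol, a distance of 4.5 kcal/mol: outside the allowance. This step is one of the 296 steps counted.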